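As drawn, the sulfur of the sulfide carries a methyl group on one side and a methylene group on the other, and that methylene group is joined to the carbonyl carbon of a methyl ester. Its partner has an isopropyl group on its carbonyl carbon, and an oxygen-oxygen bond stands next to that carbon. The reaction is `COC(=O)C[S:3]C.CC(C)[C:8](=[O:9])[O:4][OH:5]>>COC(=O)C[S@:3](C)=[O:5].CC(C)[C:8]([OH:9])=[O:4]`. The step drawn here, read from left to right, is an oxidation of a sulfide or thiophene at sulfur by a peracid.

In the sulfide `COC(=O)C[S:3]C`, the reacting atom is S3. It bears two carbon groups and has no bond to oxygen, and the ester carbonyl carbon stands two bonds away from it. In the peracid `CC(C)[C:8](=[O:9])[O:4][OH:5]`, the reacting atoms form a chain. C8 bears the isopropyl group and the doubly bonded O9, and a single bond leads from C8 to O4. O4 is joined to O5, and O5 is the terminal oxygen, which carries the hydrogen H5.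

Two bonds form, S3-O5 and H5-O9, and two break, O5-O4 and O5-H5. O5 is thus the oxygen that passes to sulfur, and H5 passes to O9 on the same molecule. C8-O9 drops to a single bond, and O4-C8 rises to a double bond. The bonds of the methyl ester and of the isopropyl group stand outside these changes.

In the product `COC(=O)C[S@:3](C)=[O:5]`, S3 now bears O5 beside its two carbon groups, and it is drawn with one defined configuration. In the acid `CC(C)[C:8](=[O:4])[OH:9]`, O9 bears the former H5 and O4 is the carbonyl oxygen.

Electronic energies in the gas phase, barriers from the separated molecules; both levels on geometries from B3LYP-D3(BJ)/def2-SVP. From B3LYP-D3(BJ)/def2-SVP to ωB97M-V/def2-TZVP this step's barrier goes from 2.2 kcal/mol to 14.8 kcal/mol: by +12.6 kcal/mol. Over 68 steps of the class, computed alike, that change has a median of +10.6 kcal/mol; its middle eight tenths run from +9.8 kcal/mol to +12.3 kcal/mol: this step lies over the upper end of that span. The barrier at B3LYP-D3(BJ)/def2-SVP with the class's median added came within 1.7 kcal/mol of the barrier at ωB97M-V/def2-TZVP in eight of ten or more of these steps: allow for as much on a next step of the class. For this step the sum did not come within the allowance: 12.8 kcal/mol, 2.0 kcal/mol from its barrier at ωB97M-V/def2-TZVP; with nothing added the two barriers lie 12.6 kcal/mol apart; this step is itself among the 68 steps counted.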